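`CC(C)(C)[N:2]=[N+:7]=[N-:5].C[C:1]#[C:4]Br>>CC(C)(C)[n:2]1[n:7][n:5][c:1](C)[c:4]1Br`

`C[Si](C)(C)C[N:2]=[N+:7]=[N-:5].C[C:1]#[C:4]Br>>C[Si](C)(C)C[n:2]1[n:7][n:5][c:1](C)[c:4]1Br`

The two reactions shown share their class: either one, taken from left to right as drawn, is a 1,3-dipolar cycloaddition of an azide to an alkyne.

The single change between the tert-butyl member and the (trimethylsilyl)methyl member is the group on N2: a tert-butyl group in the one, a (trimethylsilyl)methyl group in the other. In the tert-butyl member, N2 carries a carbon that holds three methyl groups. In the (trimethylsilyl)methyl member, N2 carries a methylene carbon, and that carbon holds the silicon with its three methyl groups. On the left-hand side of each reaction stand two molecules: the organic azide, with its chain N2, N7, N5, and the bromoalkyne, with a triple bond between C1 and C4, a methyl group on C1 and bromine on C4. On the right-hand side stands one molecule, a five-membered ring of N2, N7, N5, C1 and C4. Two bonds are new there: N2-C4 and N5-C1. No bond is gone outright, and no atom leaves. The plus charge on N7 and the minus charge on N5 are absent from the drawing on the right. The changed group sits directly on N2, one of the atoms that takes on a new bond, on both sides of the arrow. On the right-hand side, N2 is the ring neighbour of C4, the carbon with the bromine.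

Reactants and products keep the structures optimised at B3LYP-D3(BJ)/def2-SVP, at whichever level their energy is computed; gas phase and electronic energy are common to the four reaction energies; lower means more negative or less positive, and a lower member is named only where the two differ by more than 1.0 kcal/mol; either member's reaction energy is a difference between the separate, relaxed molecules of the two sides: right-hand side less left-hand side.

At B3LYP-D3(BJ)/def2-SVP the tert-butyl member shows a reaction energy of -73.3 kcal/mol, the (trimethylsilyl)methyl member one of -79.0 kcal/mol: the (trimethylsilyl)methyl member is lower in reaction energy by 5.7 kcal/mol.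

For the reaction energy at B3LYP-D3(BJ)/def2-TZVP the calculation returns -65.6 kcal/mol for the tert-butyl member and -71.6 kcal/mol for the (trimethylsilyl)methyl member, so that the (trimethylsilyl)methyl member lies 6.0 kcal/mol lower.

The difference, the (trimethylsilyl)methyl member's reaction energy less the tert-butyl member's, is what a formal exchange would cost or give: the (trimethylsilyl)methyl member's reaction forwards together with the tert-butyl member's backwards.

The shifts from B3LYP-D3(BJ)/def2-SVP to B3LYP-D3(BJ)/def2-TZVP are +7.7 kcal/mol (the tert-butyl member) and +7.4 kcal/mol (the (trimethylsilyl)methyl member); that takes the difference from -5.7 kcal/mol to -6.0 kcal/mol: a change of 0.3 kcal/mol.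

For this class the count runs over 420 pairs, which draw on 327 reactions: a reaction energy shifts by 8.3 kcal/mol in the median, a difference by 0.5 kcal/mol (sizes only); eight in ten differences change by 0.9 kcal/mol at most; 264 pairs can be ranked at B3LYP-D3(BJ)/def2-SVP, and at B3LYP-D3(BJ)/def2-TZVP the ranking is unchanged in 236, reversed in none and lost, as too close, in 28; this pair is part of that count.

Given a further pair from this class, estimate the difference at B3LYP-D3(BJ)/def2-TZVP by the one at B3LYP-D3(BJ)/def2-SVP; eight times out of ten the two lie within 0.9 kcal/mol; the ranking is kept in 236 of 264 ranked pairs; the 0.5 kcal/mol of a difference compares with 8.3 kcal/mol for a reaction energy on its own: at least double; the counts compare one setting with the other and give no verdict on either level.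

The rule, applied to this pair, misses by 0.3 kcal/mol, within the 0.9 kcal/mol allowed; the (trimethylsilyl)methyl member stays the lower member, at B3LYP-D3(BJ)/def2-SVP and at B3LYP-D3(BJ)/def2-TZVP.

How often such an estimate holds was counted on some computed cases of the class; for further cases it may hold less often.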